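We start with what has to change, and all of it stands in this drawing: `CCC/[C:4](C)=[S+:5]/[O-:9].CC(=O)[C:7]#[CH:2]>>CCC[C@:4]1(C)[S:5][O:9][CH:2]=[C:7]1C(C)=O`. Two new bonds have to be made, C4-C7 and O9-C2. C4-S5 drops to a single bond, and C7-C2, a triple bond on the left, is a double bond on the right. We look at the left-hand side once more: S5 carries the positive formal charge, O9 the negative one, and C4 holds a methyl and a propyl group. In the other molecule, C7 bears the acetyl group and C2 bears a hydrogen. On the right, C4, S5, O9, C2 and C7 make up a ring of five atoms. The formal charges are gone there. The step drawn here, read from left to right, is a 1,3-dipolar cycloaddition of a sulfine (a thiocarbonyl oxide) to an alkyne.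

We optimise the saddle point and the minima on both sides at B3LYP-D3(BJ)/def2-SVP in the gas phase, and we keep those structures for everything that comes next; each other level is a single point on them. At that saddle point the reacting atoms form a ring of five atoms. The questions on the board are plain. How high is this barrier at each level we have? What reaction energy does each level give? How far does each barrier stand from the one at the level of the optimisation?

Unless something else is named, an energy here is an electronic energy at B3LYP-D3(BJ)/def2-SVP in the gas phase, and a barrier is counted from the separated molecules. On that footing the calculation gives a barrier of 5.2 kcal/mol in electronic energy above the separated molecules at B3LYP-D3(BJ)/def2-SVP in the gas phase. Now the other levels, taken one after another. The first single point brings a barrier of 5.5 kcal/mol in electronic energy above the separated molecules at B3LYP-D3(BJ)/6-31G(d)//B3LYP-D3(BJ)/def2-SVP in the gas phase. Then we write down a barrier of 17.2 kcal/mol in electronic energy above the separated molecules at M06-2X/def2-TZVP//B3LYP-D3(BJ)/def2-SVP in the gas phase. Beside it goes a barrier of 17.8 kcal/mol in electronic energy above the separated molecules at ωB97M-V/def2-TZVP//B3LYP-D3(BJ)/def2-SVP in the gas phase. The remaining level brings a barrier of 10.5 kcal/mol in electronic energy above the separated molecules at ωB97X-D/def2-SVP//B3LYP-D3(BJ)/def2-SVP in the gas phase.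

Now the reaction energies, in the same order of levels. We begin with a -68.5 kcal/mol reaction energy in electronic energy between the separate, relaxed molecules of the two sides at B3LYP-D3(BJ)/def2-SVP in the gas phase. Then comes a -66.9 kcal/mol reaction energy in electronic energy between the separate, relaxed molecules of the two sides at B3LYP-D3(BJ)/6-31G(d)//B3LYP-D3(BJ)/def2-SVP in the gas phase. Next on the board stands a -55.1 kcal/mol reaction energy in electronic energy between the separate, relaxed molecules of the two sides at M06-2X/def2-TZVP//B3LYP-D3(BJ)/def2-SVP in the gas phase. Beside it we note a -55.5 kcal/mol reaction energy in electronic energy between the separate, relaxed molecules of the two sides at ωB97M-V/def2-TZVP//B3LYP-D3(BJ)/def2-SVP in the gas phase. We close this list with a -72.4 kcal/mol reaction energy in electronic energy between the separate, relaxed molecules of the two sides at ωB97X-D/def2-SVP//B3LYP-D3(BJ)/def2-SVP in the gas phase.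

That leaves the distance of each barrier from the one at the level of the optimisation. Taking the levels in the same order, in electronic energy in the gas phase, the change from B3LYP-D3(BJ)/def2-SVP to B3LYP-D3(BJ)/6-31G(d)//B3LYP-D3(BJ)/def2-SVP moves the barrier, counted from the separated molecules, by 0.3 kcal/mol, which counts as about the same. On the next line, in electronic energy in the gas phase, the change from B3LYP-D3(BJ)/def2-SVP to M06-2X/def2-TZVP//B3LYP-D3(BJ)/def2-SVP raises the barrier, counted from the separated molecules, by 12.0 kcal/mol. Beside that, in electronic energy in the gas phase, the change from B3LYP-D3(BJ)/def2-SVP to ωB97M-V/def2-TZVP//B3LYP-D3(BJ)/def2-SVP raises the barrier, counted from the separated molecules, by 12.6 kcal/mol. And on the closing line of the board, in electronic energy in the gas phase, the change from B3LYP-D3(BJ)/def2-SVP to ωB97X-D/def2-SVP//B3LYP-D3(BJ)/def2-SVP raises the barrier, counted from the separated molecules, by 5.3 kcal/mol.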